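`C[C:1](C[C:7](C)(C)[CH:4]=O)=[O:3]`

Student: What does it do to this rearrangement if the hydrogen on C1 is replaced by a methyl group?

Tutor: Look at the two drawings side by side. The methyl member is `C[C:1](C[C:7](C)(C)[CH:4]=O)=[O:3]>>C[C@@:1]1([O:3][CH:4]=O)C[C:7]1(C)C`, and the hydrogen member is `C[C:7](C)(C[CH:1]=[O:3])[CH:4]=O>>C[C:7]1(C)C[C@H:1]1[O:3][CH:4]=O`. In both reactants C7 carries two methyl groups, the formyl carbon C4 and a methylene group, and that methylene group is bonded to the carbonyl carbon C1. In the product C7-C1 is a new bond, which closes a three-membered ring. C4-O3 forms as well, C7-C4 breaks, and C1-O3 drops to a single bond. The four reacting atoms form a ring of four at the transition state. The group that varies sits directly on C1, an atom that takes part in a forming bond and is bonded to O3.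

What does the change do to the barrier? What does it do to the bond at C1, to the bond that O3 makes, and to the bond that breaks? For the energies, the level is B3LYP-D3/TZVP in the gas phase and the energies are given in electronic energy, unless something else is named; a barrier is counted from the reactant as the data set optimised it on its own. The energies are the RGD1 data set's own, at B3LYP-D3/TZVP; the set assigned each saddle point to its reaction with a trained classifier and reports no path followed from any of them at a DFT level; bond orders and charges are ours, at B3LYP-D3(BJ)/def2-SVP on the data set's geometries. The answer on the two barriers is that from the hydrogen member to the methyl member the barrier in electronic energy at B3LYP-D3/TZVP in the gas phase (above the reactant as the data set optimised it on its own) goes up by 2.3 kcal/mol, from 70.3 kcal/mol to 72.6 kcal/mol.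

Now the saddle points. The group stands on C1. The bond to ask about next is C7-C1, where the optimised structures have this: C7-C1 at the transition state of the hydrogen member, 1.86 Å, is shorter than that bond at the transition state of the methyl member, 1.94 Å. The neighbour of C1 is O3, and for its new bond C4-O3 at the transition state of the methyl member, 1.70 Å, is shorter than that bond at the transition state of the hydrogen member, 1.82 Å. For the bond that breaks, C7-C4 at the transition state of the hydrogen member, 2.17 Å, is longer than that bond at the transition state of the methyl member, 2.13 Å.

How far have the bonds changed, and where does the charge sit? A word on the terms: the charges are IAO charges and the bond orders are of Wiberg's kind, in the IAO basis, at B3LYP-D3(BJ)/def2-SVP on the data set's geometries. Within one member, at the transition state of the hydrogen member, C7-C4 is further along than C4-O3, and the transition state is central in both members. On the substituted carbon itself, the charge on C1 at the transition state of the hydrogen member, 0.21 e, is more negative than that at the transition state of the methyl member, 0.37 e. For the other atoms, the two members are about the same in the charge on C4 and the charge on O3, all at the transition state.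

Where do the two product sides lie? In the calculation, the reaction energy in electronic energy at B3LYP-D3/TZVP in the gas phase (between the molecules of the two sides, each as the data set optimised it on its own) for the methyl member, 12.6 kcal/mol, is higher than that for the hydrogen member, 8.7 kcal/mol.

Which distance at the transition state goes with the barrier in this pair?

In this pair the lower barrier in electronic energy at B3LYP-D3/TZVP in the gas phase goes with the longer C4-O3 distance at the transition state.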